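`C/C(O)=C1/C(=O)N[C@@H](C[C:1](c2ccccc2)=[O:2])C1=O.[RuH:5]<-1<-2<-3<-4<-5<-6([N](S(=O)(=O)C)CC[NH2:6]1)<-[cH]1[cH]6[cH]5[cH]2[cH]4[cH]13`

A: The lactam ring with its two carbonyl groups and its hydroxyethylidene arm stays the same on both sides of the step, and the phenyl group stays on C1.
B: Draw the whole step for me, with its labels.
A: Here it is: `C/C(O)=C1/C(=O)N[C@@H](C[C:1](c2ccccc2)=[O:2])C1=O.[RuH:5]<-1<-2<-3<-4<-5<-6([N](S(=O)(=O)C)CC[NH2:6]1)<-[cH]1[cH]6[cH]5[cH]2[cH]4[cH]13>>C/C(O)=C1/C(=O)N[C@@H](C[C@@H:1](c2ccccc2)[OH:2])C1=O.[Ru:5]<-1<-2<-3<-4<-56(<-[cH]7[cH]5[cH]4[cH]1[cH]2[cH]73)[N](S(=O)(=O)C)CC[NH:6]6`
B: Which kind of step is this?
A: The drawing shows a transfer of two hydrogens, one from ruthenium and one from nitrogen, to a carbonyl group.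
B: What sits on Ru5?
A: The ligands of Ru5 at the start include benzene and a mesylated ethylenediamine. The metal also holds H5, and H6 sits on N6, which is bonded to Ru5. The ketone carbon C1 carries O2, the phenyl group and a methylene group leading to the lactam ring.
B: And what changes?
A: As drawn, C1-H5 and O2-H6 form, and Ru5-H5 and N6-H6 break. The sulfonyl-bearing nitrogen and N6 stay on Ru5 on both sides. The two molecules form a single complex at the start and at the end. Both geometries and energies were taken from the neural network potential OrbMol v2.
B: Tell me what the forecaster worked from.

A: The forecaster saw the structures, the type of step, the method and a remark on the start, but no number. The forecaster judged H5 a soft hydride donor of moderate strength, held back a little by a metal that the neutral benzene ring and the sulfonyl-bearing nitrogen left fairly electron-poor. It reasoned that H6, acidified by coordination, would hydrogen-bond to O2 early and polarise the carbonyl group. It weighed the phenyl group on C1, which would cost some stabilisation on reduction, against the electron-withdrawing acidic ring, which would make C1 a little more electrophilic. It expected one concerted, asynchronous passage through a six-membered ring, with the hydride moving first, the proton following and little charge separation surviving. It judged the step mildly uphill, as the carbon-oxygen pi bond was lost, while a strong hydrogen bond from the new alcohol and donation from N6 to the metal gave some of that back. It also expected the metal-hydrogen bond to stretch only modestly at the transition state and the forming carbon-hydrogen distance to stay long.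

B: What did the calculation find for the moving hydrogens?
A: At the saddle point the hydride lies nearer to carbon than to the metal but still bridges both, and the proton is on the move. C1-H5 measures 1.17 Å in the transition state, while at the transition state Ru5-H5 reads 2.03 Å. The forecast of 1.55 Å for C1-H5 in the transition structure turned out 0.38 Å too long, and the guess of 1.72 Å for Ru5-H5 at the saddle turned out 0.31 Å too short.
B: And H6?
A: O2-H6 stands at 1.41 Å at the saddle, and at the saddle point N6-H6 comes to 1.13 Å.
B: The angles at both hydrogens?
A: At the saddle point the angle Ru5-H5-C1 comes to 152°, and the angle N6-H6-O2 is 168° in the transition state.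
B: And the bonds that stay?
A: At the saddle point O2-C1 measures 1.34 Å, and Ru5-N6 comes to 2.09 Å at the saddle.
B: Give me the two ends as well.
A: No bond lengths are given for the start and the end, as too few were checked. OrbMol v2 aims to copy ωB97M-V/def2-TZVPD, and a small network taught at this level on like steps corrected the electronic energies.
B: Now the energies, please.
A: The zero is the starting minimum, in gas-phase electronic energy. The path crosses a saddle point 17.2 kcal/mol above the start. Only one starting arrangement and conformer of the partners was followed. On the barrier the forecaster gave 10.0 kcal/mol, which is 7.2 kcal/mol too low. The second minimum sits 4.9 kcal/mol above the first. The guess for the end minus the start, 3.0 kcal/mol, was 1.9 kcal/mol too low. Zero-point energy is left out of the electronic energies, and a hydrogen moves in this step.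
B: And the path itself?
A: The path runs through to the alcohol, and it is less sure that no ion pair, with the hydride alone moved, lies on the way behind a saddle point of its own.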